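The cyclopropyl member is `C1CC1[N+:6](=[CH2:8])[O-:5].N#CC[CH:4]=[CH2:2]>>N#CC[C@@H:4]1[CH2:8][N:6](C2CC2)[O:5][CH2:2]1`, and the ethyl member is `CC[N+:6](=[CH2:8])[O-:5].N#CC[CH:4]=[CH2:2]>>CC[N:6]1[CH2:8][C@@H:4](CC#N)[CH2:2][O:5]1`. Each of the two reactions drawn here, read from left to right, is a 1,3-dipolar cycloaddition of a nitrone to an alkene.

Both reactions share the alkene partner, a terminal alkene whose C4 carries a cyanomethyl group and whose C2 is a bare methylene end. Both also share the core of the nitrone: a methylene carbon C8 doubly bonded to N6, which bears the formal positive charge, and O5, singly bonded to N6, which bears the formal negative charge. Atoms C8, N6 and O5 make up the dipole, with N6 in the middle. In each reaction two bonds form: C8-C4 and O5-C2. C8-N6 drops to a single bond, C4-C2 drops to a single bond, and no pair of bonded atoms comes apart. The one group that is changed stands on N6: the cyclopropyl member has a three-membered carbon ring attached there through one ring carbon, and the ethyl member has a two-carbon chain. This group sits directly on the dipole's middle atom, beside C8 and O5, and makes no new bond itself. Each product is an isoxazolidine, a saturated five-membered ring running O5, N6, C8, C4, C2, with the oxygen and nitrogen adjacent. It keeps the changed group on N6 and the cyanomethyl group on C4, with the cyano group untouched.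

The energies at both levels rest on the geometries optimised at B3LYP-D3(BJ)/def2-SVP; the zero of both barriers is the separated molecules; every barrier below is an electronic energy in the gas phase; at 1.0 kcal/mol or less a gap counts as too close to call. At B3LYP/def2-SVP, the cyclopropyl member has a barrier of 15.8 kcal/mol and the ethyl member one of 14.3 kcal/mol: the two lie 1.5 kcal/mol apart, and the ethyl member has the lower barrier. The cyclopropyl member's barrier stands at 7.3 kcal/mol and the ethyl member's at 6.7 kcal/mol at B3LYP-D3(BJ)/def2-SVP: the two lie 0.6 kcal/mol apart, too close to call. Set against B3LYP/def2-SVP, B3LYP-D3(BJ)/def2-SVP moves the cyclopropyl member's barrier by -8.5 kcal/mol and the ethyl member's by -7.6 kcal/mol; with its sign, as the ethyl member's barrier less the cyclopropyl member's, the gap reads -1.5 kcal/mol and then -0.6 kcal/mol: a move of 0.9 kcal/mol. For the 161 pairs counted in this class, which 208 reactions make up, barriers move by 8.5 kcal/mol in the median, gaps by 0.6 kcal/mol, each taken without its sign; in eight of ten pairs the gap moves by 1.1 kcal/mol at most; among the 95 pairs with a called gap at B3LYP/def2-SVP the order is the same at B3LYP-D3(BJ)/def2-SVP for 84, the other way round for none and too close to call for 11; the count holds this pair too. For a further pair of this class, carry the gap over from B3LYP/def2-SVP to B3LYP-D3(BJ)/def2-SVP unchanged and allow 1.1 kcal/mol, which covers eight cases of ten; against a gap's 0.6 kcal/mol, a barrier's own median move is 8.5 kcal/mol: twice as much or more; the 1.1 kcal/mol comes from the spread of the gaps' moves and holds nothing of the error of either level. The gap of this pair moves by 0.9 kcal/mol, which lies within the 1.1 kcal/mol of eight in ten; and the order that is called at B3LYP/def2-SVP cannot be called at B3LYP-D3(BJ)/def2-SVP.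

How often such an estimate holds was counted on some computed cases of the class; for further cases it may hold less often.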